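I start with the drawing. `C/[N:3]=[CH:4]/[CH:7]=[C:9](/[N+](=O)[O-])[CH3:6]>>C[NH:3]/[CH:4]=[CH:7]\[C:9]([N+](=O)[O-])=[CH2:6]`

C6 is a methyl carbon on C9, and H6 is one of its hydrogens. C9 also carries the nitro group. N3 carries a methyl group of its own and is drawn double to C4. C4 is joined to C7, and C7 is drawn double to C9. So H6 has to leave C6 and land on N3: H6-C6 breaks and H6-N3 forms. In the drawn structures, C4-N3 drops to a single bond and C9-C7 drops to a single bond. C7-C4 rises to a double bond and C6-C9 rises to a double bond.

As drawn, from left to right, this step is a [1,5] sigmatropic shift of hydrogen from a methyl group, cis to the imine carbon and facing the lone pair of nitrogen, to the nitrogen of a 1-azadiene, giving a dienamine.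

I fix the structures now. The saddle point and the minima on both sides were optimised at B3LYP-D3(BJ)/def2-SVP. Every other level is a single point on those structures. How high is the barrier at that geometry's own level? What does each other level give for this saddle point? How far apart do the values lie?

Unless something else is named, an energy here is an electronic energy at B3LYP-D3(BJ)/def2-SVP in the gas phase and a barrier is counted from the reactant at its lowest located minimum. I begin here: the step has a barrier that comes to 26.5 kcal/mol above the reactant at its lowest located minimum, in electronic energy at B3LYP-D3(BJ)/def2-SVP in the gas phase.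

On to the single points. This saddle point has a barrier that comes to 27.5 kcal/mol above the reactant at its lowest located minimum, in electronic energy at B3LYP/def2-SVP//B3LYP-D3(BJ)/def2-SVP in the gas phase. Next I take a barrier that comes to 28.9 kcal/mol above the reactant at its lowest located minimum, in electronic energy at B3LYP-D3(BJ)/def2-TZVP//B3LYP-D3(BJ)/def2-SVP in the gas phase. I write down a barrier that comes to 24.6 kcal/mol above the reactant at its lowest located minimum, in electronic energy at PBE0-D3(BJ)/def2-SVP//B3LYP-D3(BJ)/def2-SVP in the gas phase. Beside it goes a barrier that comes to 26.7 kcal/mol above the reactant at its lowest located minimum, in electronic energy at PBE0-D3(BJ)/def2-TZVP//B3LYP-D3(BJ)/def2-SVP in the gas phase. The list closes with a barrier that comes to 27.8 kcal/mol above the reactant at its lowest located minimum, in electronic energy at ωB97X-D/def2-SVP//B3LYP-D3(BJ)/def2-SVP in the gas phase.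

Now the other end of the path. What separates reactant and product? I begin again at the geometry's own level, with a 2.7 kcal/mol reaction energy between the reactant and the product, each at its lowest located minimum, in electronic energy at B3LYP-D3(BJ)/def2-SVP in the gas phase. The next entry is a 3.5 kcal/mol reaction energy between the reactant and the product, each at its lowest located minimum, in electronic energy at B3LYP/def2-SVP//B3LYP-D3(BJ)/def2-SVP in the gas phase. I add a 4.8 kcal/mol reaction energy between the reactant and the product, each at its lowest located minimum, in electronic energy at B3LYP-D3(BJ)/def2-TZVP//B3LYP-D3(BJ)/def2-SVP in the gas phase. Then comes a 2.4 kcal/mol reaction energy between the reactant and the product, each at its lowest located minimum, in electronic energy at PBE0-D3(BJ)/def2-SVP//B3LYP-D3(BJ)/def2-SVP in the gas phase. After that I have a 4.7 kcal/mol reaction energy between the reactant and the product, each at its lowest located minimum, in electronic energy at PBE0-D3(BJ)/def2-TZVP//B3LYP-D3(BJ)/def2-SVP in the gas phase. The step closes with a 3.3 kcal/mol reaction energy between the reactant and the product, each at its lowest located minimum, in electronic energy at ωB97X-D/def2-SVP//B3LYP-D3(BJ)/def2-SVP in the gas phase.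

Back to the saddle point. How far does each barrier lie from the reference? I keep the same order of names and take them one at a time. With B3LYP-D3(BJ)/def2-SVP as the reference, B3LYP-D3(BJ)/def2-TZVP//B3LYP-D3(BJ)/def2-SVP gives a barrier, counted from the reactant at its lowest located minimum, that is 2.4 kcal/mol higher, in electronic energy in the gas phase. On to the next name: with B3LYP-D3(BJ)/def2-SVP as the reference, PBE0-D3(BJ)/def2-SVP//B3LYP-D3(BJ)/def2-SVP gives a barrier, counted from the reactant at its lowest located minimum, that is 1.9 kcal/mol lower, in electronic energy in the gas phase. Then, with B3LYP-D3(BJ)/def2-SVP as the reference, PBE0-D3(BJ)/def2-TZVP//B3LYP-D3(BJ)/def2-SVP moves the barrier, counted from the reactant at its lowest located minimum, by no more than 0.2 kcal/mol, in electronic energy in the gas phase: the two values count as about the same. Finally, with B3LYP-D3(BJ)/def2-SVP as the reference, ωB97X-D/def2-SVP//B3LYP-D3(BJ)/def2-SVP gives a barrier, counted from the reactant at its lowest located minimum, that is 1.3 kcal/mol higher, in electronic energy in the gas phase.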